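Let us start with what the forecaster could see, and what not. It saw the two drawn molecules, the product, the bonds that change, and the method to be used; it saw no number from the calculation. We have the same drawings on the board: partner A is `[CH2:7]=[CH:8]/[CH:5]=[CH:1]/C`, which bears C1, C5, C7 and C8, and partner B is `O=C1C=CC(=O)[C:6](Cl)=[CH:9]1`, which bears C6 and C9. The whole step is `C/[CH:1]=[CH:5]/[CH:8]=[CH2:7].O=C1C=CC(=O)[CH:9]=[C:6]1Cl>>C[C@H:1]1[CH:5]=[CH:8][CH2:7][C@@:6]2(Cl)C(=O)C=CC(=O)[C@@H:9]12`. C7-C6 forms and C1-C9 forms, and the reacting atoms make a ring of six at an endo transition state. In the drawings C1 carries the methyl group, C7 is the methylene end, C6 carries the chlorine, and C9 is its neighbour across the double bond.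

Now the reasoning. The forecaster reasoned that the chlorine would polarize the reacting double bond and leave C9 as the more electrophilic end. It thought, probably mistakenly, that the methyl-bearing C1 should be more nucleophilic than C7; a methyl group at one end of a diene usually makes the far end, here C7, the more nucleophilic one. The forecaster concluded that the C1-C9 contact should be the more developed one at the transition state, at a length usual for a partly made bond. It expected the C7-C6 contact to stay clearly longer, since C6 should be the poorer electrophile and would end up fully substituted. The forecaster argued that such a transition state would need only limited reorganization of the partners, so it should come early. For the barrier, the forecaster reasoned that the two carbonyl groups and the chlorine should keep the electronic cost down, while it expected the joining of two molecules into one to add an entropic price.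

We turn to the optimised saddle point, and we take the geometry bond by bond. At the chlorine-bearing carbon the structure has a C7-C6 distance of 2.24 Å at the transition state. The forecast of 2.50 Å for C7-C6 came out 0.26 Å too long. At the methyl end we find a C1-C9 distance of 2.19 Å. For this second contact, the forecast of 2.18 Å for C1-C9 came out 0.01 Å too short, which counts as a hit.

Next we ask how far the electrons have moved along with the atoms. A word on definitions before that: the bond orders are of Wiberg's kind, in the IAO basis and the charges are IAO charges, at B3LYP-D3(BJ)/def2-SVP. With that settled, C7-C6 stands at 35% of its change in bond order at the transition state, and C1-C9 stands at 37% of its change in bond order. Within the four-carbon chain of partner A the calculation shows a C8-C5 bond order of 1.43 and a C7-C8 bond order of 1.46. On the position of the saddle point along the path, the blind forecast that the transition state would be early holds: the transition state is early.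

What remains is the height. Our convention for energies is this: barriers are counted from the separated molecules; unless something else is named they are given in free energy (low modes after Grimme, 1 M), in the gas phase, at M06-2X/def2-TZVP//B3LYP-D3(BJ)/def2-SVP. We take the height apart before we look at it whole. Bringing partner A into shape costs 23.2 kcal/mol of electronic energy to distort partner A into its transition-state shape at B3LYP-D3(BJ)/def2-SVP in the gas phase. Partner B needs 12.8 kcal/mol of electronic energy to distort partner B into its transition-state shape at B3LYP-D3(BJ)/def2-SVP in the gas phase. Against these stands an electronic interaction energy of -29.7 kcal/mol between the two distorted partners at the transition state at B3LYP-D3(BJ)/def2-SVP in the gas phase. Beside these parts the saddle point has a barrier of 6.4 kcal/mol in electronic energy above the separated molecules at B3LYP-D3(BJ)/def2-SVP in the gas phase. The computed climb that we set out to find is a barrier of 27.0 kcal/mol in free energy (low modes after Grimme, 1 M) above the separated molecules at M06-2X/def2-TZVP//B3LYP-D3(BJ)/def2-SVP in the gas phase. The blind forecast of 22.5 kcal/mol for the barrier in free energy (low modes after Grimme, 1 M) above the separated molecules at M06-2X/def2-TZVP//B3LYP-D3(BJ)/def2-SVP in the gas phase came out 4.5 kcal/mol too low.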